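`COC[C@@H:2]1[CH:7]=[CH:6][CH2:5][O:3][S@:8]1=O>>COC/[CH:2]=[CH:7]/[CH:6]=[CH2:5].O=[S:8]=[O:3]`

`O=[S@@:8]1[O:3][CH2:5][CH:6]=[CH:7][C@H:2]1c1ccoc1>>O=[S:8]=[O:3].c1cc(/[CH:2]=[CH:7]/[CH:6]=[CH2:5])co1`

The two reactions shown share their class: either one, taken from left to right as drawn, is a retro-hetero-Diels-Alder loss of sulfur dioxide from a sultine to a diene.

Both the methoxymethyl member and the 3-furyl member start from a ring of six atoms, running C2, C7, C6, C5, O3, S8 and closing through a bond from S8 back to C2. This ring holds a double bond between C7 and C6, and S8 bears a further oxygen outside the ring. The right-hand side of each reaction has two separate molecules: an open-chain diene, with C2 and C5 as its ends, and sulfur dioxide, which contains S8, O3 and the outer oxygen. In both reactions, C2-S8 breaks and C5-O3 breaks. C2-C7 rises to a double bond, C6-C5 rises to a double bond, and O3-S8 rises to a double bond. C7-C6 drops to a single bond. The one group that is changed stands on C2: the methoxymethyl member has a methylene carbon bearing a methoxy oxygen there, and the 3-furyl member has a furan ring bound through one of its carbons. On the left-hand side, this group sits directly on an atom whose bonds change, the ring carbon bonded to S8. On the right-hand side, it sits on that same atom, now one end of the diene, with C5 as the methylene end opposite.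

Reaction energies are ranked with their signs, the more negative being the lower, and not ranked at 1.0 kcal/mol or less apart; only the level changes; the reaction energies stay electronic and in the gas phase; the four numbers rest on the structures optimised at B3LYP-D3(BJ)/def2-SVP; a reaction energy is, for both members, the difference between the separate, relaxed molecules of the two sides, left-hand side subtracted from right-hand side.

Taken at B3LYP-D3(BJ)/def2-SVP, the reaction energy is 15.2 kcal/mol in the methoxymethyl member's case and 10.7 kcal/mol in the 3-furyl member's: a difference of 4.5 kcal/mol, and the 3-furyl member lies lower.

For the reaction energy at B3LYP-D3(BJ)/def2-TZVP the calculation returns 3.9 kcal/mol for the methoxymethyl member and -0.6 kcal/mol for the 3-furyl member, so that the 3-furyl member lies 4.5 kcal/mol lower.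

The difference, the 3-furyl member's reaction energy less the methoxymethyl member's, is what a formal exchange would cost or give: the 3-furyl member's reaction forwards together with the methoxymethyl member's backwards.

Putting B3LYP-D3(BJ)/def2-TZVP in place of B3LYP-D3(BJ)/def2-SVP shifts the methoxymethyl member's reaction energy by -11.3 kcal/mol and the 3-furyl member's by -11.3 kcal/mol; the difference is -4.5 kcal/mol both times: unchanged to the tenth.

Within the class (240 counted pairs from 221 reactions), the median sizes are 10.9 kcal/mol for the shift of a reaction energy and 0.2 kcal/mol for the change of a difference; in eight pairs out of ten the change stays at 0.6 kcal/mol or less; for the 132 pairs that can be ranked at B3LYP-D3(BJ)/def2-SVP, the ranking at B3LYP-D3(BJ)/def2-TZVP is the same in 117, reversed in none and too close to call in 15; that count includes this pair.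

If a further pair from the class is to be judged, the difference at B3LYP-D3(BJ)/def2-SVP serves as the estimate at B3LYP-D3(BJ)/def2-TZVP, to within 0.6 kcal/mol eight times out of ten; in 117 of the 132 ranked pairs the lower member stays the same; for a single reaction energy the median shift is 10.9 kcal/mol, two times the difference's 0.2 kcal/mol or more; the accuracy of either level is not what these counts test.

In this pair the difference is the same to the tenth at both settings, within the rule's 0.6 kcal/mol; at B3LYP-D3(BJ)/def2-SVP as at B3LYP-D3(BJ)/def2-TZVP, the lower reaction energy belongs to the 3-furyl member.

How often such an estimate holds was counted on some computed cases of the class; for further cases it may hold less often.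

On the same geometries ωB97M-V/def2-TZVP gives reaction energies of +8.7 kcal/mol for the methoxymethyl member and +5.4 kcal/mol for the 3-furyl member. Whether the step for the 3-furyl member is uphill or downhill therefore depends on the level.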